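Look at the reactant, `C[O:9][C:7]1(O)NO[C:8](=O)[O:1]1`, and read off what sits where. It is a ring of five atoms. C7 carries four substituents: the methoxy oxygen O9, a hydroxyl group, the ring nitrogen and the ring oxygen O1. On the other side of O1 stands C8, a carbonyl carbon that is also bound to the ring oxygen next to the nitrogen. Now look at the product, `C[O:9][C:8](=O)ON[C:7](O)=[O:1]`. The ring is open, the methoxy group stands on C8, and C7 keeps its hydroxyl group and its nitrogen.

Which bonds have to change for that? C8-O9 forms. C8-O1 breaks, and C7-O9 breaks. C7-O1 rises to a double bond. The reacting atoms C7, O9, C8 and O1 form a ring of four atoms at the transition state.

What would one expect from the structures alone? The forecaster reasoned that a loop of this size makes for an awkward geometry at the saddle, so that the climb should cost more than a plain acyl substitution and less than a homolytic cleavage. It reasoned that O9 is still tied to C7 while it reaches the carbonyl carbon, so the bond C8-O9 should develop before C7-O9 loosens. The forecaster thought that the push at C8 and the pull of the carbonyl group growing at C7 would balance, so the transition state should be central. Beyond the saddle it expected the transfer to C8 and the expulsion of O1 to be completed, and it expected the release of O9 from C7 only then, giving two stages over one saddle.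

Now walk along the computed path. Two conventions come in front, and you need them for everything after. For the energies, barriers are counted from the minimum at the reactant end of the path; unless something else is named they are given in electronic energy, in the gas phase, at B3LYP-D3(BJ)/def2-SVP. For the bonds, bond orders are Wiberg bond orders in the IAO basis and charges are IAO charges.

Where do the three bonds around O9 and C8 stand on the way up? Keep your eye on the ring bond at C8 and on the two bonds that O9 makes: 27% into the stretch of the path in which the bonds change, the electronic energy at B3LYP-D3(BJ)/def2-SVP in the gas phase stands at 43.3 kcal/mol above the minimum at the reactant end of the path; C8-O9 is 1.95 Å long (bond order 0.20), C8-O1 is 1.63 Å long (0.67), C7-O9 is 1.49 Å long (0.80).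

How high is the top? The path's own summit shows a barrier in electronic energy above the minimum at the reactant end of the path at B3LYP-D3(BJ)/def2-SVP in the gas phase that comes to 55.1 kcal/mol. A second look at the same geometries yields a barrier in electronic energy above the minimum at the reactant end of the path at ωB97M-V/def2-TZVP//B3LYP-D3(BJ)/def2-SVP in the gas phase that comes to 56.0 kcal/mol. On the height, then: the blind forecast of 35.0 kcal/mol for the barrier in electronic energy above the minimum at the reactant end of the path at B3LYP-D3(BJ)/def2-SVP in the gas phase came out 20.1 kcal/mol too low.

And where on the path does that summit sit? The blind forecast that the transition state would be central holds: judged by how far the bond changes have come, the transition state is central.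

Next, go to the product end and look at the same three bonds again, asking what O9 is attached to and what remains between C8 and O1: 96% into the stretch of the path in which the bonds change, the electronic energy at B3LYP-D3(BJ)/def2-SVP in the gas phase stands at 19.2 kcal/mol above the minimum at the reactant end of the path; C8-O9 is 1.38 Å long (bond order 0.97), C8-O1 is 2.34 Å long (0.03), C7-O9 is 2.21 Å long (0.05).

Do the bonds change in one sweep or in turns? For the ring bond and the new bond the calculation is clear: along the path C8-O1 changes before C8-O9. As for the two bonds of O9, the blind forecast that C8-O9 would change before C7-O9 along the path stays open: the calculation does not settle it. That leaves the shape of the path as a whole, and here the forecast that the path would run in two stages does not hold: the path has a single stage.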